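Fork notes, for later. Both paths start from the same two structures: the dipole `[CH:7]#[N+:6][S-:9]` and the acetyl oxazole `C[C:5](c1ncco1)=[O:4]`. In the dipole, C7 carries the one hydrogen and is drawn triple-bonded to N6. N6 has the formal positive charge and is joined to S9, which has the formal negative charge. In the partner, the reacting unit is the carbonyl group: C5 carries the methyl group and the oxazole ring, and O4 is double-bonded to C5.

The two ends of the dipole, C7 and S9, have to bond to the two carbonyl atoms, and there are two ways of pairing them. One way is drawn as `[CH:7]#[N+:6][S-:9].C[C:5](c1ncco1)=[O:4]>>C[C@@:5]1(c2ncco2)[CH:7]=[N:6][S:9][O:4]1`. Here C7-C5 forms and S9-O4 forms. The carbon to dipole carbon path: this way round is one of two ways in which these two partners could add; calculation alone does not settle which way such partners take in an experiment.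

The other way is drawn as `[CH:7]#[N+:6][S-:9].C[C:5](c1ncco1)=[O:4]>>C[C@:5]1(c2ncco2)[S:9][N:6]=[CH:7][O:4]1`. This is the carbon to dipole sulfur path, and the pairing is swapped: C7-O4 forms and S9-C5 forms. Each product is a five-membered ring. Going round `C[C@@:5]1(c2ncco2)[CH:7]=[N:6][S:9][O:4]1`, the ring reads carbon, carbon, nitrogen, sulfur, oxygen. Going round `C[C@@:5]1(c2ncco2)[O:4][CH:7]=[N:6][S:9]1`, it reads carbon, sulfur, nitrogen, carbon, oxygen. In both products C5-O4 drops to a single bond, and C7-N6 is drawn double. The methyl group and the oxazole ring stay as drawn on both sides.

Open questions. How far have the new bonds come at each transition state? How high is each barrier? Once those are down, what sets the two transition states apart?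

Yardstick for the bonds: by bond order is meant the Wiberg bond order in the IAO basis, at B3LYP-D3(BJ)/def2-SVP. Start with the pairing that joins C7 to C5. Here C7-C5 stands at 47% of its change in bond order at the transition state of the carbon to dipole carbon path, and S9-O4 stands at 35% of its change in bond order. On average the two forming bonds stand at 41% of their change in bond order.

Now the swapped pairing. In the calculation, C7-O4 stands at 33% of its change in bond order at the transition state of the carbon to dipole sulfur path, and S9-C5 stands at 29% of its change in bond order. On average the two forming bonds stand at 31% of their change in bond order.

On to the heights, both taken from one common zero. For the energies, the level is ωB97M-V/def2-TZVP//B3LYP-D3(BJ)/def2-SVP in the gas phase and the energies are given in electronic energy, unless something else is named; a barrier is counted from the separated molecules. Setting the two paths side by side, going from the carbon to dipole carbon path to the carbon to dipole sulfur path lowers the barrier in electronic energy above the separated molecules at ωB97M-V/def2-TZVP//B3LYP-D3(BJ)/def2-SVP in the gas phase by 11.1 kcal/mol, from 18.2 kcal/mol to 7.1 kcal/mol. On these barriers, the carbon to dipole sulfur path is favoured over the carbon to dipole carbon path, of the paths computed.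

Now the saddle points themselves, one question at a time. How much of the bond change has happened by the time each one is reached? The mean share of their change in bond order that the two forming bonds have made at the transition state of the carbon to dipole sulfur path, 31%, is smaller than that at the transition state of the carbon to dipole carbon path, 41%. Where does each one sit along its path? The transition state of the carbon to dipole carbon path is central, and the transition state of the carbon to dipole sulfur path is early.

How evenly do the two new bonds move within each transition state? The synchronicity at the transition state of the carbon to dipole carbon path, 0.86, is smaller than that at the transition state of the carbon to dipole sulfur path, 0.92. For the swapped pairing, the computed structure adds one more fact: C7-O4 and S9-C5 are about equally far along at the transition state of the carbon to dipole sulfur path.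

Next, the two five-membered rings as products. The reaction energy in electronic energy between the separate, relaxed molecules of the two sides at ωB97M-V/def2-TZVP//B3LYP-D3(BJ)/def2-SVP in the gas phase on the carbon to dipole sulfur path, -38.7 kcal/mol, is lower than that on the carbon to dipole carbon path, -24.1 kcal/mol.

One entry to keep for later: the two barriers again, this time at the level used for the geometries. The barrier in electronic energy above the separated molecules at B3LYP-D3(BJ)/def2-SVP in the gas phase on the carbon to dipole sulfur path, 3.0 kcal/mol, is lower than that on the carbon to dipole carbon path, 15.0 kcal/mol.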